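`O=C(C(F)(F)F)[C@@H:8]1[CH2:7][C:5](=O)[O:2]1>>O=[C:5]=[O:2].O=C(C(F)(F)F)[CH:8]=[CH2:7]`

`O=[C:5]1[CH2:7][C@H:8](c2ccc(Br)cc2)[O:2]1>>O=[C:5]=[O:2].Brc1ccc([CH:8]=[CH2:7])cc1`

The pair shown is made of two reactions of a single class: each time, from left to right as drawn, a loss of carbon dioxide from a beta-lactone ([2+2] cycloreversion to an alkene).

The two reactions differ in a single group, the one on C8: a trifluoroacetyl group in the trifluoroacetyl member, a 4-bromophenyl group in the 4-bromophenyl member. On the left-hand side of each reaction stands one molecule, a four-membered ring of O2, C5, C7 and C8, in which C5 also carries a carbonyl oxygen outside the ring. On the right-hand side stand two molecules: carbon dioxide, built from C5, O2 and that carbonyl oxygen, and an alkene built on C7 and C8. Two bonds of the ring break, C7-C5 and C8-O2. The right-hand side has double bonds that the left-hand side has not: C7-C8 and O2-C5 are single in the ring and double in the products. The changed group sits directly on C8, an atom whose bonds change: on the ring carbon bonded to O2 at the left, on the substituted alkene carbon at the right. The trifluoroacetyl member joins C8 through its carbonyl carbon, with the three fluorines on the adjacent carbon; the 4-bromophenyl member joins C8 through a carbon of the benzene ring, with the bromine at the para position.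

For both members the reaction energy is taken between the separate, relaxed molecules of the two sides, right-hand side less left-hand side; structures are not part of the comparison: reactants and products are those of B3LYP-D3(BJ)/def2-SVP, and so are the harmonic frequencies; which member has the lower, that is the more negative, reaction energy is said only for differences above 1.0 kcal/mol; neither the level nor the medium changes: each number is a reaction energy at B3LYP-D3(BJ)/def2-SVP in the gas phase; free energy is meant at 298.15 K, with each molecule as an ideal gas at 1 atm; one molecule ends as two in both reactions: translation and rotation are gained at the cost of vibration, a gain of entropy that the free energy counts and the electronic energy does not.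

The trifluoroacetyl member's reaction energy in electronic energy amounts to -16.1 kcal/mol, the 4-bromophenyl member's to -11.7 kcal/mol; the two differ by 4.4 kcal/mol, with the trifluoroacetyl member the lower.

For the reaction energy in free energy the calculation returns -29.3 kcal/mol for the trifluoroacetyl member and -25.1 kcal/mol for the 4-bromophenyl member; the two differ by 4.2 kcal/mol, with the trifluoroacetyl member the lower.

Run the 4-bromophenyl member's reaction forwards and the trifluoroacetyl member's backwards, on paper: the energy of that exchange is the 4-bromophenyl member's reaction energy less the trifluoroacetyl member's.

As the kind of energy changes, the trifluoroacetyl member's reaction energy shifts by -13.2 kcal/mol, the 4-bromophenyl member's by -13.4 kcal/mol: the difference goes from +4.4 kcal/mol to +4.2 kcal/mol, a change of 0.2 kcal/mol.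

From 106 reactions of this class 196 pairs were formed and counted: a reaction energy shifts by 13.7 kcal/mol in the median, a difference by 0.4 kcal/mol (sizes only); eight in ten differences change by 0.7 kcal/mol at most; for the 140 pairs that can be ranked in electronic energy, the ranking in free energy is the same in 133, reversed in none and too close to call in 7; this pair is one of the pairs counted for the class.

Given a further pair from this class, estimate the difference in free energy by the one in electronic energy; eight times out of ten the two lie within 0.7 kcal/mol; in 133 of the 140 ranked pairs the lower member stays the same; a difference changes by 0.4 kcal/mol in the median, a reaction energy on its own shifts by 13.7 kcal/mol: at least twice as much; whether the harmonic treatment is right in itself, these counts do not say.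

Held against that rule, this pair's difference changes by 0.2 kcal/mol, within the rule's 0.7 kcal/mol; the ranking is the same both times: the trifluoroacetyl member lies lower in electronic energy and in free energy.

How often such an estimate holds was counted on some computed cases of the class; for further cases it may hold less often.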